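Let us start at the board with the two bonds that count. In `[H]/N=[CH:1]/[C:7](=[N:2]\[H])[CH:9]=[C:8]=[O:5]` the carbon C1 of the aldimine arm is bonded to C7, the carbon that carries the imine nitrogen N2. In `[H]/N=[CH:1]/[C:8](=[O:5])[CH:9]=[C:7]=[NH:2]` the same C1 is bonded to C8, the carbon that carries O5. So C1-C8 forms and C7-C1 breaks, and C9 stays between C7 and C8 throughout. Written as one line we have `[H]/N=[CH:1]/[C:7](=[N:2]\[H])[CH:9]=[C:8]=[O:5]>>[H]/N=[CH:1]/[C:8](=[O:5])[CH:9]=[C:7]=[NH:2]`. The arm on C1 moves from one end of the C7, C9, C8 chain to the other. We can read the rest off the drawings as well: the cumulated unit that ended in O5 on the left ends in N2 on the right, and the carbon that takes up the arm is drawn with a plain double bond to O5. At the saddle point, four of the six labelled atoms form a ring, and the bonds C7-N2 and C8-O5, which are drawn double on both sides but change their computed order, lie outside it.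

Which other reactions change the same bonds, and what can they tell us before we look at this one?

What makes these reactions one class: C1-C8 forms, C7-C1 breaks, and C7-C9 and C7-N2 and C9-C8 and C8-O5 change their bond order; one reactant molecule; the RGD1 data set, computed anew at B3LYP-D3(BJ)/def2-SVP. Nothing else is shared by rule. The numbers of the class are counted over 55 of the reactions of this class from the RGD1 data set that we have computed anew, each with a path of our own that joins its two ends.

Before we lean on such a card, we ask how close it comes for its own members. Over that set we find a mean absolute error of 13.1 kcal/mol for the card's own estimate of the barrier in electronic energy (the median of the other members), each member left out in turn. We keep that figure beside the board as we go on.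

Now we need energies, and a convention for them: what follows is electronic energy at ωB97M-V/def2-TZVP on geometries from B3LYP-D3(BJ)/def2-SVP in the gas phase wherever nothing else is named, with each barrier counted from the minimum at the reactant end of the path.

How high do the barriers lie in this set? The anchor is a median barrier of the class of 66.0 kcal/mol in electronic energy above the minimum at the reactant end of the path. Toward the bottom end of the spread there is a 10th-percentile barrier of the class of 47.8 kcal/mol. For the energy between the two ends of the path, the card has a median reaction energy of the class of 6.2 kcal/mol in electronic energy.

What does the card say for our own molecule when it is kept out of the count? Here the class card's estimate of 66.2 kcal/mol for the barrier in electronic energy above the minimum at the reactant end of the path at ωB97M-V/def2-TZVP//B3LYP-D3(BJ)/def2-SVP in the gas phase, made without this reaction, came out 3.5 kcal/mol too high.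

Then we turn to the case itself. For this shift of the arm, the computed path has a barrier of 62.7 kcal/mol in electronic energy above the minimum at the reactant end of the path at ωB97M-V/def2-TZVP//B3LYP-D3(BJ)/def2-SVP in the gas phase. Across the whole step it shows a reaction energy of 7.1 kcal/mol in electronic energy between the minima at the two ends of the path at ωB97M-V/def2-TZVP//B3LYP-D3(BJ)/def2-SVP in the gas phase.

The lengths remain. How wide is the range of the two changing bonds at the saddle points of the set? For the forming bond the card gives a 90th-percentile C1-C8 length of 2.38 Å at the transition states of the class. For the breaking bond it spans a 10th-percentile C7-C1 length of 1.76 Å and a 90th-percentile C7-C1 length of 2.33 Å.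

What does that give for our own two distances? For the new bond, the class card's estimate of 1.98 Å for C1-C8 at the transition state, made without this reaction, came out 0.14 Å too long. For the old bond, the class card's estimate of 1.96 Å for C7-C1 at the transition state, made without this reaction, came out 0.08 Å too long. Where along the path does the saddle point sit? In the calculation, the saddle point is central. And how do the two distances to C1 stand against one another in the optimised structure? There C7-C1 at the transition state, 1.88 Å, is longer than C1-C8, 1.84 Å.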